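Start with the structures, and ask what sits on each atom that reacts: `C1CC1[C:9]#[N+:5][O-:8].C1COC([C:3]#[N:7])O1>>C1COC([c:3]2[o:8][n:5][c:9](C3CC3)[n:7]2)O1`. What do you see on the left? C9 carries a cyclopropane ring and is triple-bonded to N5, and N5 carries O8, with a formal positive charge on N5 and a formal negative charge on O8. In the partner, C3 is triple-bonded to N7, and its other neighbour is the carbon between the two oxygens of a dioxolane ring. Which bonds must form? Two: C9-N7 and O8-C3. On the right, O8, N5, C9, N7 and C3 make up a new ring, with the cyclopropane ring on C9 and the dioxolane ring on C3. The step drawn here, read from left to right, is a 1,3-dipolar cycloaddition of a nitrile oxide to a cyano group.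

The saddle point and the minima on both sides were optimised at B3LYP-D3(BJ)/def2-SVP, and every other level you will meet today is a single point on those geometries. So you have three questions. How high is the barrier at the geometry's own level? What do the other levels give? How far does each of them lie from the geometry's own level? Here the level is B3LYP-D3(BJ)/def2-SVP in the gas phase, energies are told in electronic energy and a barrier is measured from the separated molecules, save where something else is named. For the saddle point, the calculation gives a barrier of 7.5 kcal/mol in electronic energy above the separated molecules at B3LYP-D3(BJ)/def2-SVP in the gas phase.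

Now the single points. What comes out of the first? You get a barrier of 12.0 kcal/mol in electronic energy above the separated molecules at B3LYP/6-31G(d)//B3LYP-D3(BJ)/def2-SVP in the gas phase. The next single point brings a barrier of 12.0 kcal/mol in electronic energy above the separated molecules at M06-2X/6-311+G(d,p)//B3LYP-D3(BJ)/def2-SVP in the gas phase. Keep that method, take another basis set, and you have a barrier of 13.5 kcal/mol in electronic energy above the separated molecules at M06-2X/def2-TZVP//B3LYP-D3(BJ)/def2-SVP in the gas phase. The final single point yields a barrier of 14.0 kcal/mol in electronic energy above the separated molecules at ωB97X-D/def2-TZVP//B3LYP-D3(BJ)/def2-SVP in the gas phase.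

What about the two ends of the step? The geometry's own level has a reaction energy that comes to -60.0 kcal/mol in electronic energy between the separate, relaxed molecules of the two sides at B3LYP-D3(BJ)/def2-SVP in the gas phase. The first single point gives a reaction energy that comes to -56.2 kcal/mol in electronic energy between the separate, relaxed molecules of the two sides at B3LYP/6-31G(d)//B3LYP-D3(BJ)/def2-SVP in the gas phase. Then come a reaction energy that comes to -60.5 kcal/mol in electronic energy between the separate, relaxed molecules of the two sides at M06-2X/6-311+G(d,p)//B3LYP-D3(BJ)/def2-SVP in the gas phase and a reaction energy that comes to -59.3 kcal/mol in electronic energy between the separate, relaxed molecules of the two sides at M06-2X/def2-TZVP//B3LYP-D3(BJ)/def2-SVP in the gas phase. The final single point yields a reaction energy that comes to -60.0 kcal/mol in electronic energy between the separate, relaxed molecules of the two sides at ωB97X-D/def2-TZVP//B3LYP-D3(BJ)/def2-SVP in the gas phase.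

Now back to the barriers, and your third question, taken in the same order. In electronic energy in the gas phase, the change from B3LYP-D3(BJ)/def2-SVP to B3LYP/6-31G(d)//B3LYP-D3(BJ)/def2-SVP raises the barrier, counted from the separated molecules, by 4.5 kcal/mol. For the next single point, in electronic energy in the gas phase, the change from B3LYP-D3(BJ)/def2-SVP to M06-2X/6-311+G(d,p)//B3LYP-D3(BJ)/def2-SVP raises the barrier, counted from the separated molecules, by 4.5 kcal/mol. With the other basis set, in electronic energy in the gas phase, the change from B3LYP-D3(BJ)/def2-SVP to M06-2X/def2-TZVP//B3LYP-D3(BJ)/def2-SVP raises the barrier, counted from the separated molecules, by 6.0 kcal/mol. And for the final single point, in electronic energy in the gas phase, the change from B3LYP-D3(BJ)/def2-SVP to ωB97X-D/def2-TZVP//B3LYP-D3(BJ)/def2-SVP raises the barrier, counted from the separated molecules, by 6.5 kcal/mol.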